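`C=CC[N+:9](=[CH2:6])[O-:7].C[Se][CH:8]=[CH2:4]`

An allyl group sits on N9 of the nitrone `C=CC[N+:9](=[CH2:6])[O-:7]`, which also carries O7 and the methylene carbon C6, and a methylseleno group sits on C8 of the alkene `C[Se][CH:8]=[CH2:4]`, whose other alkene carbon, C4, is a methylene end. The product side is the single molecule `C=CC[N:9]1[CH2:6][C@H:8]([Se]C)[CH2:4][O:7]1`. The step drawn here, read from left to right, is a 1,3-dipolar cycloaddition of a nitrone to an alkene. In the nitrone, N9 bears a formal positive charge and a double bond to C6, while O7, singly bonded to N9, bears a formal negative charge. C6 carries two hydrogens and no other group. In the alkene, C8 carries one hydrogen besides the selenium, and C4 carries two hydrogens. Two bonds form: C6-C8 joins the nitrone's carbon to the selenium-bearing alkene carbon, and O7-C4 joins the oxygen to the methylene end of the alkene. C6-N9 drops to a single bond, and C8-C4 drops to a single bond. The product as drawn has no formal charge on N9 or O7. Its ring has five atoms, N9, C6, C8, C4 and O7 in that order, with O7 bonded to N9. C8 bears the methylseleno group as a ring substituent and is drawn as a stereocentre with a defined configuration. One set of geometries, optimised at B3LYP-D3(BJ)/def2-SVP, serves both levels; the energies are electronic, in the gas phase; each reaction energy is taken between the separate, relaxed molecules of the two sides. This step's reaction energy is -29.2 kcal/mol at B3LYP-D3(BJ)/def2-SVP and -22.4 kcal/mol at B3LYP-D3(BJ)/def2-TZVP: a shift of +6.8 kcal/mol. Over 482 counted steps of this class, the median shift is +7.3 kcal/mol and eight of ten fall between +6.2 kcal/mol and +8.4 kcal/mol; this step is among those counted and lies inside that span. For a further step in this class, add 7.3 kcal/mol to the value at B3LYP-D3(BJ)/def2-SVP, and the result estimates that step's reaction energy at B3LYP-D3(BJ)/def2-TZVP, with a margin of 1.1 kcal/mol, as far as that span reaches from the median; that margin is on the change of level alone. On this step: -29.2 kcal/mol plus 7.3 kcal/mol gives -21.9 kcal/mol; at B3LYP-D3(BJ)/def2-TZVP the calculation gives -22.4 kcal/mol; the difference, 0.5 kcal/mol, is inside the margin.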